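`CCC[C:1](CCC)=[C:7]=O.[CH:3]#[CH:2]`

Reacting carbons, as drawn: C1 carries two straight propyl chains, C7 beside it carries the oxygen, and C3 and C2 carry one hydrogen each. The step as drawn: `CCC[C:1](CCC)=[C:7]=O.[CH:3]#[CH:2]>>CCC[C:1]1(CCC)[C:7](=O)[CH:3]=[CH:2]1`. As drawn, from left to right, this step is a [2+2] cycloaddition of a ketene with an alkyne to a cyclobutenone.

Note to self on the ketene, `CCC[C:1](=[C:7]=O)CCC`: C1, C7 and the oxygen make a cumulated chain, with a double bond on each side of C7. C1 has no hydrogen, and its two remaining bonds go to a methylene of each propyl chain. C7 has no substituent of its own beyond the oxygen. The partner, `[CH:3]#[CH:2]`, is acetylene: C3 and C2 are joined by a triple bond, and each end has a hydrogen and nothing else. Neither molecule has a ring or a formal charge.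

Now the bookkeeping. Two bonds form, both between the partners. C1-C2 forms, joining the carbon with the propyl chains to one alkyne carbon. C7-C3 forms, joining the carbon with the oxygen to the other alkyne carbon. C3 and C2 carry the same substituent, so the pairing is one of labels alone: swapping them draws the same product. In the ketene, C1-C7 drops to a single bond, while the carbon-oxygen double bond stays as drawn. In the alkyne, C3-C2 drops to a double bond. Nothing breaks outright: no atom leaves, and both hydrogens stay on their carbons.

The product is `CCC[C:1]1(CCC)[CH:2]=[CH:3][C:7]1=O`. New in it is a four-membered carbon ring. C7 is now a ring ketone carbon, C1 a ring carbon bearing both propyl chains, and C3 and C2 the two ends of a ring double bond, with one hydrogen each.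

Gas phase, electronic energies, barriers from the separated molecules; the geometries come from B3LYP-D3(BJ)/def2-SVP. 25.9 kcal/mol at B3LYP-D3(BJ)/def2-SVP, 33.6 kcal/mol at ωB97M-V/def2-TZVP: this step's barrier moves by +7.7 kcal/mol between the two. The 51 steps of its class computed alike show +6.7 kcal/mol in the median for that change, eight of ten between +5.7 kcal/mol and +7.8 kcal/mol: this step lies inside that span. The barrier at B3LYP-D3(BJ)/def2-SVP with the class's median added came within 1.1 kcal/mol of the barrier at ωB97M-V/def2-TZVP in eight of ten or more of these steps: allow for as much on a next step of the class. For this step the sum is 32.6 kcal/mol and the barrier at ωB97M-V/def2-TZVP 33.6 kcal/mol: 1.0 kcal/mol apart, within the allowance; without the median added the miss is 7.7 kcal/mol; this step is one of the 51 steps counted.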